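I start from the drawing: `C[c:7]1[n:3][n:6][cH:8][n:2][n:4]1.C[Si](C)(C)[C:9]#[CH:5]>>C[Si](C)(C)[C:9]1=[CH:5][C@:7]2(C)[N:3]=[N:6][C@H:8]1[N:2]=[N:4]2`. C7 carries a methyl group. C8 carries a hydrogen. C7 and C8 stand opposite each other in the six-membered ring of `Cc1nncnn1`. On the alkyne, C9 carries the trimethylsilyl group and C5 carries a hydrogen. The step drawn here, read from left to right, is a Diels-Alder reaction of an azine with an alkyne.

I read the new bonds off the product. C7-C5 forms, and C8-C9 forms. So the methyl-bearing ring carbon takes the hydrogen-bearing alkyne carbon, and the hydrogen-bearing ring carbon takes the silyl-bearing one. Now the rest of the ring. C7-N3, C7-N4, N2-C8 and N6-C8 each drop to a single bond. N3-N6 rises to a double bond, and N4-N2 rises to a double bond. C5-C9 is drawn triple on the left and double on the right.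

That settles the drawing. Now the energy. The saddle point and the minima on both sides were optimised at B3LYP-D3(BJ)/def2-SVP, and every other level here is a single point on those structures. How high is the barrier at that level? What do the two other levels give? How far does each of them lie from the geometry's own level? And what is the reaction energy at each?

The level is B3LYP-D3(BJ)/def2-SVP in the gas phase, the energies are given in electronic energy and a barrier is counted from the separated molecules, unless something else is named. I take the geometry's own level to begin with. The calculation finds an 11.3 kcal/mol barrier at B3LYP-D3(BJ)/def2-SVP in the gas phase, in electronic energy, above the separated molecules. The next single point brings a 10.4 kcal/mol barrier at PBE0-D3(BJ)/def2-TZVP//B3LYP-D3(BJ)/def2-SVP in the gas phase, in electronic energy, above the separated molecules. The remaining one brings an 18.0 kcal/mol barrier at ωB97X-D/def2-TZVP//B3LYP-D3(BJ)/def2-SVP in the gas phase, in electronic energy, above the separated molecules.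

Now the reaction energy of the same step, in the same order. I begin again with the optimised structures, which have a reaction energy of -36.3 kcal/mol at B3LYP-D3(BJ)/def2-SVP in the gas phase, in electronic energy, between the separate, relaxed molecules of the two sides. Beside it stands a reaction energy of -41.4 kcal/mol at PBE0-D3(BJ)/def2-TZVP//B3LYP-D3(BJ)/def2-SVP in the gas phase, in electronic energy, between the separate, relaxed molecules of the two sides. The last single point delivers a reaction energy of -33.2 kcal/mol at ωB97X-D/def2-TZVP//B3LYP-D3(BJ)/def2-SVP in the gas phase, in electronic energy, between the separate, relaxed molecules of the two sides.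

I go back to the barrier and set each single point against the geometry's own level. Going from B3LYP-D3(BJ)/def2-SVP to PBE0-D3(BJ)/def2-TZVP//B3LYP-D3(BJ)/def2-SVP, in electronic energy in the gas phase, moves the barrier, counted from the separated molecules, by 0.9 kcal/mol: the two values count as about the same. One shift remains. Going from B3LYP-D3(BJ)/def2-SVP to ωB97X-D/def2-TZVP//B3LYP-D3(BJ)/def2-SVP, in electronic energy in the gas phase, raises the barrier, counted from the separated molecules, by 6.7 kcal/mol.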